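Bonds to make in `CCOC(=O)[N-:3]/[N+:2](C)=[N:5]/C.C[CH:9]=[CH2:6]>>CCOC(=O)[N:3]1[N:2](C)[N:5](C)[C@@H:9](C)[CH2:6]1`: N5-C9 and N3-C6, with nothing drawn as cut outright.

The step drawn here, read from left to right, is a 1,3-dipolar cycloaddition of an azimine to an alkene.

The azimine is `CCOC(=O)[N-:3]/[N+:2](C)=[N:5]/C`, with a chain of three nitrogens: N3, N2 and N5. N3 carries the formal minus charge and the ethoxycarbonyl group. N2 is the middle atom: it carries the formal plus charge and a methyl group, and it is double-bonded to N5, which has a methyl group of its own. The alkene is propene, `[CH2:6]=[CH:9]C`: C9 is the inner alkene carbon, with a methyl group and one hydrogen, and C6 is the methylene end. N5-N2 drops to a single bond, and C9-C6 drops to a single bond. What is new in `CCOC(=O)[N:3]1[CH2:6][C@H:9](C)[N:5](C)[N:2]1C` is a five-membered ring of N3, N2, N5, C9 and C6, with no formal charges on it. N3 now bears C6 beside the ethoxycarbonyl group, and N5 bears C9 beside its methyl group. C6 is a ring methylene, and C9 is a stereocentre, drawn with one definite configuration.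

Both barriers count from the separated molecules, at B3LYP-D3(BJ)/def2-SVP, with geometries and harmonic frequencies of that level, as ideal gases at 298.15 K and 1 atm each; in this class two molecules meet at the saddle point. The transition state computed for this step is the endo one. From electronic to Gibbs free energy a barrier adds three changes: zero-point energy, thermal enthalpy, and entropy times minus the temperature. This step has an electronic barrier of 6.6 kcal/mol; in free energy it stands at 21.3 kcal/mol: a correction of +14.7 kcal/mol. The entropy term alone comes to +13.9 kcal/mol: at the saddle point two molecules move as one unit, and free motion has turned into vibration. 198 steps counted for the class: a median correction of +15.4 kcal/mol, four in five between +14.1 kcal/mol and +16.4 kcal/mol; this step's correction lies inside that range. For a further step of the class: its electronic barrier plus 15.4 kcal/mol, margin 1.3 kcal/mol: enough in at least four of five counted steps. 6.6 kcal/mol plus 15.4 kcal/mol makes 22.0 kcal/mol; computed: 21.3 kcal/mol; the gap, 0.7 kcal/mol, lies inside the margin. This step's electronic barrier is better taken from ωB97M-V/def2-TZVP, which on the same geometries gives 14.1 kcal/mol.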